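The bonds to be made and broken in `CN(C)C(=O)[C:6]1([N+:2](=[O:5])[O-:1])CC[CH2:3]1>>CN(C)C(=O)[C:6]1=[CH:3]CC1.[N:2](=[O:5])[OH:1]` are these: H3-O1 forms, H3-C3 breaks and C6-N2 breaks. The drawn reactant has a four-membered carbocycle. C6 carries the nitro group and the dimethylamide group, and its ring neighbour C3 is a methylene carbon holding H3. In the nitro group, N2 bears a formal positive charge, O1 a formal negative one, and O5 is double-bonded to N2. H3 has to pass from C3 to O1, and the nitrogen leaves C6 with both of its oxygens. C3-C6 rises to a double bond. The carbocycle remains four-membered in `CN(C)C(=O)[C:6]1=[CH:3]CC1`, the dimethylamide group stays on C6, and the second product is `O=NO`. As drawn, from left to right, this step is a five-centre loss of nitrous acid from a nitroalkane.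

The saddle point and the minima on both sides were optimised at B3LYP-D3(BJ)/def2-SVP, and at the saddle point the amide carbonyl group is s-cis to the forming C3-C6 double bond. Each other level discussed here is a single point on those optimised structures. Two questions are open. How high is the barrier at each level, and how far apart do the numbers lie? For the energies, here the level is B3LYP-D3(BJ)/def2-SVP in the gas phase, energies are told in electronic energy and a barrier is measured from the reactant at its lowest located minimum, save where something else is named. The level of the optimisation gives a barrier of 47.4 kcal/mol in electronic energy above the reactant at its lowest located minimum at B3LYP-D3(BJ)/def2-SVP in the gas phase. A single point with a different basis set gives a barrier of 45.5 kcal/mol in electronic energy above the reactant at its lowest located minimum at B3LYP-D3(BJ)/def2-TZVP//B3LYP-D3(BJ)/def2-SVP in the gas phase. A second single point, with a different functional on that basis set, gives a barrier of 50.6 kcal/mol in electronic energy above the reactant at its lowest located minimum at ωB97X-D/def2-TZVP//B3LYP-D3(BJ)/def2-SVP in the gas phase.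

What of the two sides of the step, taken as separate molecules? The level of the optimisation gives a 30.5 kcal/mol reaction energy in electronic energy between the separate, relaxed molecules of the two sides at B3LYP-D3(BJ)/def2-SVP in the gas phase. The single point with the different basis set gives a 23.4 kcal/mol reaction energy in electronic energy between the separate, relaxed molecules of the two sides at B3LYP-D3(BJ)/def2-TZVP//B3LYP-D3(BJ)/def2-SVP in the gas phase. The single point with the different functional gives a 25.7 kcal/mol reaction energy in electronic energy between the separate, relaxed molecules of the two sides at ωB97X-D/def2-TZVP//B3LYP-D3(BJ)/def2-SVP in the gas phase.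

There remains the distance of each single-point barrier from the barrier at the level of the optimisation, taken in the same sequence. Set against B3LYP-D3(BJ)/def2-SVP, B3LYP-D3(BJ)/def2-TZVP//B3LYP-D3(BJ)/def2-SVP lowers the barrier, counted from the reactant at its lowest located minimum, by 1.9 kcal/mol; both barriers are in electronic energy in the gas phase. Set against B3LYP-D3(BJ)/def2-SVP, ωB97X-D/def2-TZVP//B3LYP-D3(BJ)/def2-SVP raises the barrier, counted from the reactant at its lowest located minimum, by 3.2 kcal/mol; both barriers are in electronic energy in the gas phase.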